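The first molecule, `C=C[C:7]#[N+:6][O-:3]`, is a chain. A vinyl group sits on C7, C7 is drawn with a triple bond to N6, N6 bears the formal positive charge, and the terminal O3 bears the negative one. The second molecule, `O=C/[CH:9]=[CH:5]/Cl`, is an alkene whose two carbons carry different groups: C9 holds the aldehyde group and C5 holds the chlorine atom.

In the product, `C=C[C:7]1=[N:6][O:3][C@@H:9](C=O)[C@@H:5]1Cl`, these atoms are members of one ring. C7-C5 forms and O3-C9 forms, so the carbon end of the chain is joined to the chlorine-bearing carbon and the oxygen end to the carbon next to the aldehyde. Within the ring as drawn, C7-N6 drops to a double bond and C5-C9 drops to a single bond. The vinyl group, the aldehyde group and the chlorine atom all remain as substituents on ring carbons.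

At the transition state the reacting atoms C7, N6, O3, C9 and C5 form a ring of five atoms, and the aldehyde's carbonyl group is s-cis to the reacting C5-C9 double bond.

Three things are open. How high is the climb? Where on the path does the top lie? Do the two new bonds close together, or one after the other?

Two conventions come before any value. For the energies, barriers are counted from the complex of the two partners; unless something else is named they are given in electronic energy, in the gas phase, at B3LYP-D3(BJ)/def2-SVP. For the bonds, bond orders are Wiberg bond orders in the IAO basis.

The place to look is the top of the energy profile, and there the two gaps that have to close, one between the carbon ends and one between oxygen and carbon. The calculation finds that at 32% of the stretch of the path in which the bonds change the electronic energy at B3LYP-D3(BJ)/def2-SVP in the gas phase is 14.7 kcal/mol above the complex of the two partners, with C7-C5 at 2.09 Å (bond order 0.36), O3-C9 at 2.35 Å (0.20).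

How high is that climb when it is taken as the barrier of the step? The path's own value is a 14.7 kcal/mol barrier in electronic energy above the complex of the two partners at B3LYP-D3(BJ)/def2-SVP in the gas phase. A second level on the same geometries yields a 17.5 kcal/mol barrier in electronic energy above the complex of the two partners at ωB97M-V/def2-TZVP//B3LYP-D3(BJ)/def2-SVP in the gas phase.

Where does this top stand in the course of the bond changes? In the computed path the transition state comes at 32% of the stretch of the path in which the bonds change, and judged by how far the bond changes have come, the transition state is early.

What remains is the product end of the path. The things to look at there are again the two ring-closing contacts, now beside the energy counted from the same starting point. Close to the end of the stretch, at 99% of the stretch of the path in which the bonds change the electronic energy at B3LYP-D3(BJ)/def2-SVP in the gas phase is 24.6 kcal/mol below the complex of the two partners, with C7-C5 at 1.52 Å (bond order 0.98), O3-C9 at 1.58 Å (0.84).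

The last question is that of sequence between the two new bonds, and it is settled over the whole course of the reaction. The computed bond orders show that along the path O3-C9 lags behind C7-C5.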